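As drawn in `C[C:8]1(C)[CH:3]=[CH:5][CH:9]=[C:2](c2ccc(F)cc2)[S:6]1>>C[C:8](C)=[CH:3]/[CH:5]=[CH:9]\[C:2](c1ccc(F)cc1)=[S:6]`, two methyl groups sit on C8, the saturated ring carbon, and a fluorophenyl group, with its fluorine in the para position, sits on C2. S6 stands between these two substituted carbons and is bonded to both of them. C3, C5 and C9 each carry one hydrogen, and C8 carries none. The reactant is a neutral six-membered ring of one sulfur atom and five carbon atoms. Within that ring, C3 and C5 share one double bond and C9 and C2 share the other, a single bond links C5 to C9, and C3 is bonded to C8. In the reaction S6-C8 breaks, the ring opens at that point, and the two former ring neighbours become the ends of an open chain. At the sulfur end, S6-C2 rises to a double bond, and S6 is now a thiocarbonyl sulfur bonded to C2 alone. At the other end, C8-C3 rises to a double bond, and C8 is now a trigonal carbon. Inside the chain, C5-C9 rises to a double bond, while C3-C5 drops to a single bond and C9-C2 drops to a single bond.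

As drawn, this reaction is a six-electron ring opening of a 2H-thiopyran, in which the bond from sulfur to the saturated ring carbon breaks, to an open-chain thiocarbonyl compound with a cis middle double bond; a card (the numbers of one class's reactions, counted together) of that class is counted over 37 such reactions that we have computed ourselves; they all start from 2,2-dimethyl-2H-thiopyran, a 2,2-dimethyl-2H-thiopyran with one further group at position 3, 4, 5 or 6, or a 2H-thiopyran whose only group stands at position 6. The level is ωB97M-V/def2-TZVP//B3LYP-D3(BJ)/def2-SVP in the gas phase, the energies are electronic, and a barrier counts from the minimum at the reactant end of the path. The card's median barrier is 31.6 kcal/mol, and eight of ten of its barriers lie between 30.2 kcal/mol and 32.4 kcal/mol. The card checks itself: one member is left out and estimated by the median of the rest, and so each in turn; the mean miss is 1.2 kcal/mol, and 89% of the members are met within two kcal/mol. The other members' median gives this reaction 31.5 kcal/mol. Calculated, this reaction's barrier is 32.3 kcal/mol. The range of eight in ten of the card's barriers has this one at its upper edge, within 0.1 kcal/mol of that end. Estimate and calculation lie 0.8 kcal/mol apart, the estimate too low; on the mean the card errs by 1.2 kcal/mol, so this miss is the smaller. At the saddle point, for S6-C8 eight of ten of the card's reactions have 2.61 Å to 2.70 Å, the card estimates 2.65 Å, and the calculation gives 2.65 Å.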